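Notes to self on the hydrogen shift in `Nc1ccoc1`. Start with the drawing, `N[c:9]1cc[o:6][cH:5]1>>N[C@@H:9]1C=C[O+:6]=[C-:5]1`. The reactant is a five-membered ring holding the oxygen O6. C5 sits between O6 and C9 and carries the hydrogen H5. C9 carries the amino group and has no hydrogen of its own. In the product, `N[C@H:9]1[C-:5]=[O+:6]C=C1`, the former H5 stands on C9, which now has four single bonds. C5 is left with a formal negative charge, and O6 is drawn with a formal positive charge.

Reading the bonds off the two drawings: C5-H5 breaks and C9-H5 forms. C5 and C9 are direct neighbours, so the hydrogen moves from one carbon to the adjacent one. At the saddle point C5, C9 and H5 make up a three-membered ring of reacting atoms, and O6 is attached to it from outside through C5.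

The geometries of the saddle point and of the minima on both sides were optimised at B3LYP-D3(BJ)/def2-SVP; the other levels are single points on those structures.

Convention for everything below: energies are given in electronic energy at B3LYP-D3(BJ)/def2-SVP in the gas phase, unless something else is named, and a barrier is counted from the minimum at the reactant end of the path.

How high is the climb at the geometry's own level, and what do the other levels give for it? In the calculation, keeping the structures of the saddle point and of the minima on both sides as B3LYP-D3(BJ)/def2-SVP gave them, the barrier in electronic energy above the minimum at the reactant end of the path in the gas phase is 70.2 kcal/mol at B3LYP-D3(BJ)/def2-SVP, 70.3 kcal/mol at B3LYP/def2-SVP and 67.1 kcal/mol at M06-2X/def2-TZVP.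

Where does the product end lie? At the geometry's own level the calculation finds a reaction energy in electronic energy between the minima at the two ends of the path at B3LYP-D3(BJ)/def2-SVP in the gas phase that comes to 67.9 kcal/mol.

What does the dispersion term do to the barrier? For this saddle point, at B3LYP-D3(BJ)/def2-SVP, in electronic energy, the D3(BJ) dispersion term moves the barrier, counted from the minimum at the reactant end of the path, by 0.1 kcal/mol, which counts as about the same. On the same structures the product end comes out with a reaction energy in electronic energy between the minima at the two ends of the path at B3LYP/def2-SVP//B3LYP-D3(BJ)/def2-SVP in the gas phase that comes to 68.1 kcal/mol.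

Next, the remaining level, again as single points. The two ends of the path are separated by a reaction energy in electronic energy between the minima at the two ends of the path at M06-2X/def2-TZVP//B3LYP-D3(BJ)/def2-SVP in the gas phase that comes to 64.3 kcal/mol. As for the barrier, going from B3LYP-D3(BJ)/def2-SVP to M06-2X/def2-TZVP//B3LYP-D3(BJ)/def2-SVP, in electronic energy in the gas phase, lowers the barrier, counted from the minimum at the reactant end of the path, by 3.1 kcal/mol.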